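Question: in the step `C[C:7]1=[CH:9][CH:2]=[CH:1]C1.N#C[C:3]#[C:6]C#N>>C[C@@:7]12C[C@@H:1]([CH:2]=[CH:9]1)[C:6](C#N)=[C:3]2C#N`, which bonds change between which atoms, how high is the barrier in two kinds of calculation on one set of geometries, and what is to be allowed for on a next step of the same class?

In the diene `C[C:7]1=[CH:9][CH:2]=[CH:1]C1`, a cyclopentadiene, C7-C9 and C2-C1 are the two double bonds, and C9-C2 is the single bond between them. A methylene group joins C1 to C7 and closes the five-membered ring. A methyl group sits on C7, while C1, C9 and C2 each bear one hydrogen. In the alkyne `N#C[C:3]#[C:6]C#N`, C3-C6 is the triple bond and each of C3 and C6 bears one cyano group, so the two alkyne carbons are alike as drawn.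

The step drawn here, read from left to right, is a Diels-Alder reaction with an alkyne as the dienophile.

Two bonds form: C7-C3 joins the methyl-bearing end of the diene to one alkyne carbon, and C1-C6 joins the hydrogen-bearing end to the other. C7-C9 drops to a single bond, C2-C1 drops to a single bond, and C9-C2 rises to a double bond. C3-C6, a triple bond in the alkyne, is a double bond in the product. The methyl, methylene and cyano groups each stay on the carbon that bore them.

New in the product `C[C@:7]12[CH:9]=[CH:2][C@H:1](C1)[C:6](C#N)=[C:3]2C#N` is a six-membered ring of C7, C3, C6, C1, C2 and C9, bridged by the methylene group between C7 and C1, which makes the skeleton bicyclic. C7 now bears the methyl group, the methylene group, C9 and C3; C1 bears its hydrogen, the methylene group, C2 and C6. C3 and C6 each hold their cyano group on the new double bond. C7 and C1 are the two stereocentres as drawn.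

Counted from the separated molecules: electronic energies, gas phase, geometries from B3LYP-D3(BJ)/def2-SVP throughout. This step's barrier is 4.4 kcal/mol at B3LYP-D3(BJ)/def2-SVP and 6.3 kcal/mol at B3LYP-D3(BJ)/def2-TZVP: it moves by +1.9 kcal/mol. Eight of ten of the 78 steps of its class computed alike show a move between +1.6 kcal/mol and +3.1 kcal/mol, with a median of +2.5 kcal/mol: this step lies inside that span. In eight of ten or more of these steps the class's median, added to the barrier at B3LYP-D3(BJ)/def2-SVP, gave the barrier at B3LYP-D3(BJ)/def2-TZVP to within 0.9 kcal/mol: on a next step of the class computed alike allow for that much. This step's own sum, 6.9 kcal/mol, misses its barrier at B3LYP-D3(BJ)/def2-TZVP by 0.6 kcal/mol: within the allowance.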